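The question: which bonds change in the step `Fc1ccccc1[C:6]1=[CH:3][C@@H:4]2[CH:1]=[CH:5][C@H:11]1[CH2:7][CH2:9]2>>Fc1ccccc1-[c:6]1[cH:3][cH:4][cH:1][cH:5][cH:11]1.[CH2:7]=[CH2:9]`, what is its barrier in two kinds of calculation, and what allowance does its class give for a next step?

As drawn, from left to right, this step is a retro-Diels-Alder loss of an alkene from a bicyclooctadiene to an arene.

The bonds to be broken are C4-C9 and C11-C7, and the bond to be made into a double bond is C7-C9. In the reactant, C4 and C11 are the two bridgehead carbons, each bearing one hydrogen, and three two-carbon bridges join them. The saturated bridge runs through the methylene carbons C7 and C9, with C9 on C4 and C7 on C11. The second bridge is the double bond C3-C6, with C3 on C4 and C6 on C11. The third is the double bond C5-C1, with C1 on C4 and C5 on C11. C3, C1 and C5 each bear one hydrogen. C6 bears the aryl group, a phenyl ring with fluorine on the carbon next to its point of attachment. Both breaking bonds start at a bridgehead, and C11 stands directly next to the aryl-bearing C6. The products are ethene `[CH2:7]=[CH2:9]`, made of C7 and C9 alone, and the biaryl `Fc1ccccc1-[c:6]1[cH:3][cH:4][cH:1][cH:5][cH:11]1`, whose new benzene ring is made of C6, C3, C4, C1, C5 and C11 and carries the aryl group on C6 and one hydrogen on each of the other five ring atoms.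

On geometries from B3LYP-D3(BJ)/def2-SVP throughout: electronic energies in the gas phase, with barriers from the reactant at its lowest located minimum. The barrier of this step: 33.3 kcal/mol at M06-2X/def2-TZVP; 36.3 kcal/mol at ωB97M-V/def2-TZVP; the move, +3.0 kcal/mol. In its class, 124 steps computed alike, the same change comes to +3.2 kcal/mol in the median and to between +2.9 kcal/mol and +3.5 kcal/mol in eight of ten: this step lies inside that span. Take the barrier at M06-2X/def2-TZVP of a next step computed alike and add the median of its class; the barrier at ωB97M-V/def2-TZVP should lie within 0.3 kcal/mol of that: in the class itself that held for eight of ten or more of the steps. With nothing added this step's barrier at M06-2X/def2-TZVP lies 3.0 kcal/mol from the one at ωB97M-V/def2-TZVP; the class's median brings it to 36.5 kcal/mol, which is 0.2 kcal/mol off: within the allowance. The 124 steps counted include this step.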